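`CC(C)(C)[CH:7]=[C:1]=O.BrC=[C:4]=[O:5]`

C7 carries a tert-butyl group and one hydrogen, and it is doubly bonded to C1, the central carbon of a ketene unit. That molecule is tert-butylketene, `CC(C)(C)[CH:7]=[C:1]=O`, and the unlabelled oxygen at the far end of C1 completes its cumulated chain. The second molecule is bromoketene, `BrC=[C:4]=[O:5]`. Its central carbon is C4, doubly bonded on one hand to O5 and on the other to an unlabelled carbon that bears the bromine and one hydrogen. C1 and C4 hold no substituent of their own: each is bonded to one carbon and one oxygen alone. The tert-butyl group therefore stands directly on a reacting atom, C7, whereas the bromine stands one atom away from the reacting atom C4.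

The two molecules join at two sites, as the overall scheme `CC(C)(C)[CH:7]=[C:1]=O.BrC=[C:4]=[O:5]>>CC(C)(C)[C@@H:7]1[C:1](=O)[O:5]/[C:4]1=C\Br` shows. C7-C4 forms, linking the carbon with the tert-butyl group to the central carbon of bromoketene, and C1-O5 forms, linking the central carbon of tert-butylketene to the oxygen of bromoketene. In the same step, C7-C1 drops to a single bond and C4-O5 drops to a single bond. Every atom of both reactants remains in the product, `CC(C)(C)[C@@H:7]1[C:1](=O)[O:5]/[C:4]1=C\Br`.

This product contains a four-membered ring of three carbons and one oxygen, a cyclic ester. Round the ring the atoms run C7, C1, O5, C4 and back to C7. The tert-butyl group and the hydrogen remain on C7, now a ring carbon with four different neighbours and a drawn configuration. C1 keeps its original oxygen as a carbonyl oxygen outside the ring. C4 holds the double bond to the carbon with the bromine and the hydrogen, so the bromine ends up on an alkene carbon outside the ring.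

A card of this reaction's class is counted over 47 reactions that we have computed ourselves, each with a path that joins its two ends; each is, as drawn, a [2+2] cycloaddition of two ketenes to a 4-alkylidene beta-lactone (the diketene type); all of them pair two ketenes with at most one group each, and have a halogen as their varied group. A barrier counts from the separated molecules; all energies are electronic, at ωB97M-V/def2-TZVP//B3LYP-D3(BJ)/def2-SVP in the gas phase. The card's median barrier is 13.7 kcal/mol, and eight of ten of its barriers lie between 9.3 kcal/mol and 18.6 kcal/mol. As an estimate for a member left out, the median of the others has a mean absolute error of 2.9 kcal/mol; for 40% of the members it lies within two kcal/mol. The card's estimate for this reaction, made without it, comes to 13.8 kcal/mol. The calculation gives a barrier of 13.4 kcal/mol. This barrier lies inside the span in which eight of ten of the card's barriers lie. The estimate came out 0.4 kcal/mol too high, a miss smaller than the card's mean error of 2.9 kcal/mol. At the saddle point, for C7-C4 eight of ten of the card's reactions have 1.64 Å to 1.92 Å, the card estimates 1.79 Å, and the calculation gives 1.74 Å; for C1-O5 eight of ten of the card's reactions have 2.35 Å to 2.60 Å, the card estimates 2.45 Å, and the calculation gives 2.43 Å. By how far its bonds have changed, this is an early transition state.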